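`c1cc(-c2ccoc2)[n:7][c:1]([N:5]=[N+:3]=[N-:4])c1>>c1cc(-c2ccoc2)[n:7]2[n:4][n:3][n:5][c:1]2c1`

`N#Cc1ccc(-c2ccc[c:1]([N:5]=[N+:3]=[N-:4])[n:7]2)cc1>>N#Cc1ccc(-c2ccc[c:1]3[n:5][n:3][n:4][n:7]23)cc1`

The two reactions drawn here belong to one class: read from left to right, each is an azide-tetrazole ring closure.

One group is swapped between the two drawings and nothing else: the 3-furyl member carries a furan ring on the pyridine, and the 4-cyanophenyl member carries a benzene ring with a cyano group across that ring from its point of attachment. The furan ring is attached through a carbon that has no bond to its oxygen. Each starting molecule is an azidopyridine: a six-membered ring with one nitrogen, N7, and an azide chain on the neighbouring carbon, C1. In the chain, N5 is bonded to C1, N3 is the central atom with the formal plus charge, and N4 is the end atom with the formal minus charge. For both members the one new bond is N7-N4, which joins the end of the azide chain to the ring nitrogen. No bond breaks as drawn. C1-N5 gains double-bond character. The changed group stands on the ring carbon on the other side of N7 from C1, next to an atom that gains a bond. Each product has two fused rings sharing a carbon and a nitrogen: the six-membered ring, still carrying the changed group, and a new five-membered tetrazole ring of four nitrogens and one carbon.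

A barrier means, for both members, the height above the reactant at its lowest located minimum; which barrier is the lower is said only for gaps over 1.0 kcal/mol; the level and the medium stay the same throughout: B3LYP-D3(BJ)/def2-SVP, in the gas phase; the geometries come from B3LYP-D3(BJ)/def2-SVP for both kinds of energy, the harmonic frequencies from the same level; 298.15 K and 1 atm, ideal gas, are the conditions of the free energies. In electronic energy, the 3-furyl member has a barrier of 19.6 kcal/mol and the 4-cyanophenyl member one of 21.3 kcal/mol; the 3-furyl member's is the lower by 1.7 kcal/mol. In free energy one finds a barrier of 20.1 kcal/mol for the 3-furyl member and of 22.2 kcal/mol for the 4-cyanophenyl member; between the two lies a gap of 2.1 kcal/mol, the 3-furyl member being the lower. With the change of the kind of energy the 3-furyl member's barrier moves by +0.5 kcal/mol and the 4-cyanophenyl member's by +0.9 kcal/mol; the gap, the 4-cyanophenyl member's barrier less the 3-furyl member's, goes from +1.7 kcal/mol to +2.1 kcal/mol: a move of 0.4 kcal/mol. Across 424 counted pairs of 368 reactions in this class, the median size of a barrier's move is 0.3 kcal/mol, that of a gap's move 0.1 kcal/mol; 0.3 kcal/mol or less holds for eight of ten gaps; 82 of the pairs have a gap that is called in electronic energy: in free energy the order is kept in 79 of these, turned round in none and too close to call in 3; the count holds this pair too. Where a further pair of the class comes in, the gap in free energy is usually found within 0.3 kcal/mol of the gap in electronic energy; a barrier by itself moves by 0.3 kcal/mol in the median, at least twice as far as a gap (0.1 kcal/mol); these numbers leave aside how near the harmonic treatment comes to the truth. With 0.4 kcal/mol, the move of this pair's gap lies beyond the 0.3 kcal/mol that eight of ten keep; the 3-furyl member has the lower barrier in electronic energy and in free energy alike: the order holds.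

How often such an estimate holds was counted on some computed cases of the class; for further cases it may hold less often.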